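The step in question is `C[C:10]1=[CH:1][CH2:6][CH:5]=[C:2](c2ccoc2)[CH2:4]1>>C[c:10]1[cH:1][cH:6][cH:5][c:2](-c2ccoc2)[cH:4]1.[H][H]`. The ring of the reactant has six members. Two methylene carbons, C4 and C6, stand across this ring from each other. C4 lies between C10, which bears the methyl group, and C2, which bears the furyl group. C6 lies between C1 and C5, each of which carries a single hydrogen. As drawn, from left to right, this step is a loss of dihydrogen from a cyclohexa-1,4-diene to an arene. The bonds C4-H4 and H6-C6 break and H6-H4 forms, which leaves `Cc1cccc(-c2ccoc2)c1` and `[H][H]`.

From the structures, the methyl and furyl groups should matter little for the barrier. The forecaster reasoned that both groups stood on double-bond carbons and not on the carbons losing hydrogen. It thought the cost lay in bringing the two hydrogens together across the ring while the carbon framework flattened. It expected the gain of the aromatic ring to repay that cost only in part at the saddle point. For the balance of the whole step, the forecaster argued that the new hydrogen-hydrogen bond and the aromatic product would outweigh the two lost carbon-hydrogen bonds. It expected the step to release energy, with the conjugation of the furyl group adding a little to that release.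

To put numbers on the step, unless the sentence names something else, read every energy as electronic energy at ωB97M-V/def2-TZVP on geometries from B3LYP-D3(BJ)/def2-SVP in the gas phase and every barrier as measured from the reactant at its lowest located minimum. The calculation places the saddle point at a 51.2 kcal/mol barrier at ωB97M-V/def2-TZVP//B3LYP-D3(BJ)/def2-SVP in the gas phase, in electronic energy, above the reactant at its lowest located minimum. The blind forecast of 43.0 kcal/mol for the barrier in electronic energy above the reactant at its lowest located minimum at ωB97M-V/def2-TZVP//B3LYP-D3(BJ)/def2-SVP in the gas phase turned out 8.2 kcal/mol too low.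

That figure is a bare electronic energy, and the same saddle point can be read in other kinds of energy. Zero-point energy is the vibrational energy that a molecule keeps even in its lowest vibrational state. Including it brings a 46.5 kcal/mol barrier at ωB97M-V/def2-TZVP//B3LYP-D3(BJ)/def2-SVP in the gas phase, in electronic energy with zero-point energy, above the reactant at its lowest located minimum. The next kind along gives a 46.1 kcal/mol barrier at ωB97M-V/def2-TZVP//B3LYP-D3(BJ)/def2-SVP in the gas phase, in enthalpy, above the reactant at its lowest located minimum. The step then stands at a 46.8 kcal/mol barrier at ωB97M-V/def2-TZVP//B3LYP-D3(BJ)/def2-SVP in the gas phase, in free energy (harmonic, 1 atm), above the reactant at its lowest located minimum. A treatment of the low modes brings a 46.8 kcal/mol barrier at ωB97M-V/def2-TZVP//B3LYP-D3(BJ)/def2-SVP in the gas phase, in free energy (low modes after Grimme, 1 atm), above the reactant at its lowest located minimum. The choice of standard state comes last, with a 46.8 kcal/mol barrier at ωB97M-V/def2-TZVP//B3LYP-D3(BJ)/def2-SVP in the gas phase, in free energy (low modes after Grimme, 1 M), above the reactant at its lowest located minimum.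

The geometries can also stay fixed while the method changes. The barrier in electronic energy above the reactant at its lowest located minimum in the gas phase, always with the saddle point and the minima on both sides as optimised at B3LYP-D3(BJ)/def2-SVP, comes to 47.5 kcal/mol at B3LYP-D3(BJ)/def2-SVP, 52.3 kcal/mol at B3LYP/6-31G(d), 53.4 kcal/mol at M06-2X/6-31G(d), 47.6 kcal/mol at PBE0-D3(BJ)/def2-SVP and 51.2 kcal/mol at ωB97M-V/def2-TZVP. Set against the geometry's own level, in electronic energy in the gas phase, the change from B3LYP-D3(BJ)/def2-SVP to B3LYP/6-31G(d)//B3LYP-D3(BJ)/def2-SVP raises the barrier, counted from the reactant at its lowest located minimum, by 4.8 kcal/mol. The second comparison runs the same way: in electronic energy in the gas phase, the change from B3LYP-D3(BJ)/def2-SVP to M06-2X/6-31G(d)//B3LYP-D3(BJ)/def2-SVP raises the barrier, counted from the reactant at its lowest located minimum, by 5.9 kcal/mol. In electronic energy in the gas phase, the change from B3LYP-D3(BJ)/def2-SVP to PBE0-D3(BJ)/def2-SVP//B3LYP-D3(BJ)/def2-SVP moves the barrier, counted from the reactant at its lowest located minimum, by 0.1 kcal/mol: the two values count as about the same.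

The path ends with dihydrogen released from the ring. The step shows a -0.1 kcal/mol reaction energy at B3LYP-D3(BJ)/def2-SVP in the gas phase, in electronic energy, between the minima at the two ends of the path. The calculation reports a 2.3 kcal/mol reaction energy at ωB97M-V/def2-TZVP//B3LYP-D3(BJ)/def2-SVP in the gas phase, in electronic energy, between the minima at the two ends of the path. The last figure is a 3.6 kcal/mol reaction energy at ωB97M-V/def2-TZVP//B3LYP-D3(BJ)/def2-SVP in the gas phase, in electronic energy, between the separate, relaxed molecules of the two sides. The blind forecast of -10.0 kcal/mol for the reaction energy in electronic energy between the separate, relaxed molecules of the two sides at ωB97M-V/def2-TZVP//B3LYP-D3(BJ)/def2-SVP in the gas phase turned out 13.6 kcal/mol too low.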